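`CO[C:9]1=[CH:2][C@H:7](c2ccccc2)[S:3](=O)(=O)[CH2:8]1>>CO[C:9](/[CH:2]=[CH:7]/c1ccccc1)=[CH2:8].O=[S:3]=O`

`COC[C:9]1=[CH:2][C@H:7](c2ccccc2)[S:3](=O)(=O)[CH2:8]1>>COC[C:9](/[CH:2]=[CH:7]/c1ccccc1)=[CH2:8].O=[S:3]=O`

The two reactions drawn here belong to one class: read from left to right, each is a cheletropic loss of sulfur dioxide from a 3-sulfolene to a diene.

Same in both, the methoxy member and the methoxymethyl member: the reactant is a five-membered cyclic sulfone with a phenyl group on the ring. Going round the ring, S3 carries two oxygens and is bonded to C7 and C8. C7 bears the phenyl group and one hydrogen and is drawn as a stereocentre, C8 is a methylene, and C9 and C2 share the ring's double bond.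

Two bonds break, C7-S3 and C8-S3, and no new connection between atoms forms. S3 leaves with its two oxygens. In the chain of four carbons, C2-C9 drops to a single bond, while C7-C2 and C9-C8 each rise to a double bond.

The one change between the two reactions is the group on C9. The methoxy member has an oxygen bonded straight to C9, with a methyl group on that oxygen. The methoxymethyl member has a methylene between C9 and that oxygen. In both, the group stands on a carbon that keeps its neighbours and whose two carbon-carbon bonds change order. That carbon is next to C8, whose bond to S3 breaks.

The products are sulfur dioxide and an open-chain diene. C8 is its terminal methylene, C9 carries the varied group, and C7 carries the phenyl group, with the double bond C7-C2 drawn trans.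

At 1.0 kcal/mol or less a gap counts as too close to call; no structure is optimised anew for either level: the geometries are those of B3LYP-D3(BJ)/def2-SVP; both members' barriers are counted from the reactant at its lowest located minimum; the kind of energy and the medium stay the same throughout: electronic energy, in the gas phase.

The methoxy member comes to a barrier of 17.0 kcal/mol at B3LYP-D3(BJ)/def2-SVP, the methoxymethyl member to one of 15.2 kcal/mol; the methoxymethyl member's is the lower by 1.8 kcal/mol.

At ωB97M-V/def2-TZVP, the methoxy member has a barrier of 29.9 kcal/mol and the methoxymethyl member one of 29.0 kcal/mol; at 0.9 kcal/mol apart the two are too close to call.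

Going from B3LYP-D3(BJ)/def2-SVP to ωB97M-V/def2-TZVP, the barrier of the methoxy member moves by +12.9 kcal/mol, that of the methoxymethyl member by +13.8 kcal/mol; taken as the methoxymethyl member's barrier less the methoxy member's, the gap is -1.8 kcal/mol at B3LYP-D3(BJ)/def2-SVP and -0.9 kcal/mol at ωB97M-V/def2-TZVP, a move of 0.9 kcal/mol.

Among 397 counted pairs that 293 reactions of the class form, the same change of level moves a barrier by 13.9 kcal/mol in the median and a pair's gap by 0.6 kcal/mol, sizes without sign; eight of ten gaps move by 1.1 kcal/mol or less; 225 of the pairs have a gap that is called at B3LYP-D3(BJ)/def2-SVP: at ωB97M-V/def2-TZVP the order is kept in 188 of these, turned round in none and too close to call in 37; the count holds this pair too.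

Should a further pair of this class come up, take the gap at B3LYP-D3(BJ)/def2-SVP as the estimate of the gap at ωB97M-V/def2-TZVP, usually to within 1.1 kcal/mol; a single barrier is another matter: its median move, 13.9 kcal/mol, is at least twice the gap's, 0.6 kcal/mol; these numbers are on the change of level alone, not on how true either level is.

Worked on this pair: a move of 0.9 kcal/mol, within the 1.1 kcal/mol that eight of ten keep; the methoxymethyl member has the lower barrier at B3LYP-D3(BJ)/def2-SVP; at ωB97M-V/def2-TZVP the two are too close to call.

How often such an estimate holds was counted on some computed cases of the class; for further cases it may hold less often.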